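Four bonds between labelled atoms have to be made or broken in this step: `OC[c:9]1nc[cH:3][n:6][n:8]1.CCOC(=O)C[C:5]#[CH:4]>>CCOC(=O)C[c:5]1[c:9](CO)nc[cH:3][cH:4]1.[N:6]#[N:8]`. As drawn, from left to right, this step is a Diels-Alder reaction of a triazine or pyridazine with an alkyne in which dinitrogen leaves in the same kinetic step. From the saddle point the path followed at this level leads down to the aromatic ring and dinitrogen and passes the bicyclic adduct's geometry without stopping at a minimum. C9-C5 and C3-C4 are the two bonds to make, and C9-N8 and N6-C3 are the two to break. The first reactant, `OC[c:9]1nc[cH:3][n:6][n:8]1`, is a six-membered ring of three nitrogens and three carbons. N6 and N8 are neighbours in that ring, with N6 bonded to C3 and N8 bonded to C9. C3 carries a hydrogen. C9 carries a hydroxymethyl group and is also bonded to the third ring nitrogen, which has no label. That nitrogen links C9 to an unlabelled ring carbon with a hydrogen of its own, and this carbon is bonded to C3. C9 and C3 stand opposite each other in the ring. The second reactant, `[CH:4]#[C:5]CC(=O)OCC`, is a terminal alkyne: C4 is the end carbon and carries a hydrogen, while C5 is the inner carbon and carries a methylene group attached to the ethyl ester. N6 and N8 leave as dinitrogen, `N#N`. The new ring, in `CCOC(=O)C[c:5]1[cH:4][cH:3]cn[c:9]1CO`, is a pyridine made up of C9, C5, C4, C3, the unlabelled carbon and the unlabelled nitrogen. In it, the hydroxymethyl group on C9 and the methylene group on C5 stand on neighbouring ring carbons. No structure was relaxed in a solvent model: each such model acts on the gas-phase geometries as they are; the zero of every barrier is the separated molecules; barriers are told in electronic energy, at B3LYP-D3(BJ)/def2-SVP. This step's barrier is 18.2 kcal/mol in a conductor-like polarizable continuum model of acetonitrile and 19.2 kcal/mol in the SMD (solvation model based on density) continuum model of acetonitrile, and the shift is +1.0 kcal/mol. In the class as counted, 208 steps, the median of the shifts is +0.9 kcal/mol, and +0.4 kcal/mol to +1.4 kcal/mol is the span of eight in ten; this step, itself counted, lies within that span. Should a further step of the class come up, the barrier in the SMD model of acetonitrile is estimated as the one in the conductor-like model of acetonitrile plus 0.9 kcal/mol, plus or minus 0.5 kcal/mol, the farthest that the span runs from its median; what the margin covers is the shift's spread among the counted steps, not a model's error; at 0.5 kcal/mol the margin is over half of the median's 0.9 kcal/mol: the rule says which way the barrier shifts rather than how far. Taking this step as the case, 18.2 kcal/mol plus 0.9 kcal/mol is 19.1 kcal/mol; in the SMD model of acetonitrile the calculation finds 19.2 kcal/mol; the gap, 0.1 kcal/mol, lies inside the margin; had nothing been added, 1.0 kcal/mol would lie between the two.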